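The bonds to be made and broken are read from the atom labels of the reaction `COC(=O)C[NH+:3](CC(=O)OC)[BH3-:5].[CH2:9]=[O:1]>>COC(=O)C[N:3](CC(=O)OC)[BH2:5].[CH3:9][OH:1]`. The step drawn here, read from left to right, is a transfer of two hydrogens from an amine borane to a carbonyl group. Two bonds must form, H3-O1 and H5-C9, and two must break, H3-N3 and B5-H5. The amine borane `[BH3-:5][NH+:3](CC(=O)OC)CC(=O)OC` is a neutral molecule with formal charges of opposite sign on neighbouring atoms: N3 is formally positive and B5 formally negative. N3 carries four bonds: one to B5, one to H3, and one to each of two methylene carbons. Each of these methylene carbons bears a methyl ester group, and the two arms on N3 are identical as drawn. B5 also carries four bonds: one to N3, one to H5, and one to each of two further hydrogens, which are unlabelled and remain on boron in the drawn product. The carbonyl partner is formaldehyde, `[CH2:9]=[O:1]`: C9 carries two hydrogens and a double bond to O1, and O1 bears no other substituent. H5 passes from B5 to C9, H3 passes from N3 to O1, and C9-O1 drops to a single bond. The hydrogen from boron thus arrives at carbon, and the hydrogen from nitrogen arrives at oxygen. One product is methanol, `[CH3:9][OH:1]`, with H5-C9 and H3-O1 as its new bonds. The other is `[BH2:5][N:3](CC(=O)OC)CC(=O)OC`, in which N3 and B5 each bear three bonds and neither carries a formal charge.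

Both barriers are electronic energies in the gas phase, counted from the complex of the two partners, on geometries from B3LYP-D3(BJ)/def2-SVP. At B3LYP-D3(BJ)/def2-SVP the saddle point lies 1.1 kcal/mol below the separated molecules and above the complex to which they first bind, 10.0 kcal/mol below them: the barriers here count from that complex. Keep basis-set superposition in mind: with a double-zeta basis, partners that sit close use each other's basis functions, so the complex and the saddle point both come out a few kcal/mol too low relative to the separated molecules. This step's barrier is 8.9 kcal/mol at B3LYP-D3(BJ)/def2-SVP and 9.4 kcal/mol at B3LYP-D3(BJ)/def2-TZVP: it moves by +0.5 kcal/mol. The class's own record, 155 steps computed alike: a median move of +1.4 kcal/mol, eight of ten from +0.7 kcal/mol to +1.9 kcal/mol: this step lies under the lower end of that span. The barrier at B3LYP-D3(BJ)/def2-SVP with the class's median added came within 0.7 kcal/mol of the barrier at B3LYP-D3(BJ)/def2-TZVP in eight of ten or more of these steps: allow for as much on a next step of the class. On this step itself 8.9 kcal/mol with the median added gives 10.3 kcal/mol, 0.9 kcal/mol from the 9.4 kcal/mol at B3LYP-D3(BJ)/def2-TZVP: outside that allowance; without the median added the miss is 0.5 kcal/mol; this step is one of the 155 steps counted.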